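`C[C:2]1=[CH:4][CH:7]=[CH:1]C1.N#C[C:8]#[CH:9]`

The ring of atoms in which the bonds change runs through C2, C4, C7, C1, C8 and C9 in `C[C:2]1=[CH:4][CH:7]=[CH:1]C1.N#C[C:8]#[CH:9]>>C[C@:2]12C[C@H:1]([CH:7]=[CH:4]1)[C:8](C#N)=[CH:9]2`. The step drawn here, read from left to right, is a Diels-Alder reaction with an alkyne as the dienophile. The diene `C[C:2]1=[CH:4][CH:7]=[CH:1]C1` is a methylcyclopentadiene: a five-membered carbon ring with the double bonds C2-C4 and C7-C1, the single bond C4-C7 between them, and a methylene carbon linking C1 and C2. The alkyne `[CH:9]#[C:8]C#N` is cyanoacetylene, with its triple bond between C9 and C8. The product `C[C@@:2]12[CH:4]=[CH:7][C@@H:1](C1)[C:8](C#N)=[CH:9]2` is a bicyclic diene in which that methylene carbon forms a bridge between the bridgehead carbons C2 and C1. Two bonds are new on the product side: C2-C9 forms, and C1-C8 forms. C2 carries the methyl group and C9 a hydrogen, so the first new bond joins the methyl-bearing end of the diene to the hydrogen-bearing end of the alkyne. C1 carries a hydrogen and C8 the cyano group, so the second joins the other two ends. C2-C4 drops to a single bond, C7-C1 drops to a single bond, and C4-C7 rises to a double bond. C9-C8 is drawn triple on the reactant side and double on the product side. No pair of bonded atoms on the reactant side stands unbonded on the product side. C2 is a quaternary carbon in the product, and both C2 and C1 are drawn as stereocentres there. Both reaction energies are taken between the separate, relaxed molecules of the two sides, the reactant side's energy being taken off the product side's; the level is B3LYP-D3(BJ)/def2-SVP in the gas phase, for geometries and harmonic frequencies too; throughout this class two molecules become one. This step's reaction energy: -37.5 kcal/mol in electronic energy, -32.9 kcal/mol with zero-point energy; the correction is +4.6 kcal/mol. Zero-point energy is what vibrations hold even at absolute zero; where two molecules join, part of their translation and rotation turns into new vibrations, which add to the product side's zero-point energy. Whatever the class, over 22,029 computed steps in which two molecules become one, the largest with 28 non-hydrogen atoms, +4.5 kcal/mol is the median correction, and from +3.4 kcal/mol to +5.6 kcal/mol lie four in five; so a step of no known class is estimated by its electronic reaction energy plus 4.5 kcal/mol, with 1.1 kcal/mol as the margin. That margin comes from the classes counted, most of them cycloadditions, and holds less often outside them. Among 121 counted steps of this class the median correction is +4.5 kcal/mol; +3.7 kcal/mol to +5.2 kcal/mol holds four in five; this step's own correction lies inside that range. The finer rule puts the reaction energy with zero-point energy of a further step of the class at its electronic reaction energy plus 4.5 kcal/mol, margin 0.8 kcal/mol (how far that range reaches from its median); a margin here is on the correction alone, not on the reaction energy's own accuracy. This step by the coarser rule: -33.0 kcal/mol, against -32.9 kcal/mol from the calculation, a gap of 0.1 kcal/mol, inside that rule's margin of 1.1 kcal/mol. With the class's median instead, -37.5 kcal/mol plus 4.5 kcal/mol makes -33.0 kcal/mol, 0.1 kcal/mol away from the computed -32.9 kcal/mol, inside the class's margin of 0.8 kcal/mol; the two estimates are equally close.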